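Read off the structures in `c1ccc([C:6]#[N+:5][CH2-:7])cc1.Fc1ccccc1[C:8]#[CH:1]>>Fc1ccccc1[C:8]1=[CH:1][CH2:7][N:5]=[C:6]1c1ccccc1`, the groups at the reacting atoms are these: a phenyl ring on C6, two hydrogens on C7, a fluorinated phenyl ring on C8 and one hydrogen on C1, while N5 carries no group beyond its two neighbours C6 and C7.

The step drawn here, read from left to right, is a 1,3-dipolar cycloaddition of a nitrile ylide to an alkyne.

The nitrile ylide `[CH2-:7][N+:5]#[C:6]c1ccccc1` has a chain of three heavy atoms, C6, N5 and C7. C6 is joined to N5 by a triple bond as drawn, and its other neighbour is the ipso carbon of the phenyl ring. N5 carries the formal positive charge. C7, a methylene end, carries the formal negative charge. The alkyne `[CH:1]#[C:8]c1ccccc1F` has its triple bond between C8 and C1. C8 bears the aryl ring, and the fluorine stands on the ring carbon adjacent to the one bound to C8, three bonds away from C8. C1 is the alkyne's hydrogen-bearing end.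

Each end of the chain meets one end of the alkyne. C6-C8 forms between the carbon bearing the phenyl ring and the carbon bearing the fluorinated ring. C7-C1 forms between the methylene end and the hydrogen-bearing alkyne carbon. Two bonds thus form, and none breaks as drawn. C8-C1, a triple bond in the alkyne, is a double bond in the product `Fc1ccccc1C1=CCN=C1c1ccccc1`.

That product contains a ring of five atoms, in the order C8, C1, C7, N5, C6. The two aryl groups stand on adjacent ring atoms, C6 and C8. C1 keeps its hydrogen, and C7 keeps its two, now as a methylene group between N5 and C1. The ring also holds a carbon-nitrogen double bond between N5 and C6. The product is drawn with neither of the two formal charges of the ylide.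

At B3LYP-D3(BJ)/def2-SVP in the gas phase: electronic energies, counted from the complex of the two partners; a bond's progress is the share made of its change in Wiberg bond order between the path's two ends.

This step's barrier is 10.6 kcal/mol and its reaction energy -82.9 kcal/mol.

The saddle point has C6-C8 at 2.53 Å (bond order 0.14) and C7-C1 at 2.42 Å (bond order 0.24).

At the saddle point the two forming bonds have come 18% of their way on the mean; its class, 69 steps computed alike, has a median of 17%, with eight of ten from 15% to 20%: this step lies inside that span.

Of these steps the half with a reaction energy of -89.7 kcal/mol or under has its saddle points at a median of 16%, the other half at 19%: in this class the bonds have come less far at the saddle points of the more downhill steps; this step is of the less downhill half.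

From class to class: of the 154 classes computed alike, the third whose median reaction energies are the most downhill (-108.0 kcal/mol to -35.0 kcal/mol) has its classes' saddle points at a median of 26%, the middle third 39%, the third at the uphill end (-10.0 kcal/mol to +38.3 kcal/mol) 51%; this step's class, at -89.7 kcal/mol, is of the first third; for related steps textbooks know this direction, the more downhill the earlier the saddle point, as the Hammond postulate.

Eight of ten or more of the steps of this step's class keep within 3 points of its median; allow for as much on a next step of the class; less far the more downhill that next step is.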